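`[CH:4]#[N+:3][NH-:8].Fc1cccc(C[C:1]#[CH:6])c1`

Two bonds have to form here, C4-C1 and N8-C6, in this reaction: `[CH:4]#[N+:3][NH-:8].Fc1cccc(C[C:1]#[CH:6])c1>>Fc1cccc(C[c:1]2[cH:4][n:3][nH:8][cH:6]2)c1`. No bond is drawn as breaking. I take the two reactants one at a time.

One is `[CH:4]#[N+:3][NH-:8]`. C4 carries one hydrogen and has a triple bond to N3. N3 bears the positive charge. N8 carries one hydrogen and the negative charge, and a single bond joins it to N3. So the chain runs C4, N3, N8, with a carbon at one end and a nitrogen at the other.

The other is `Fc1cccc(C[C:1]#[CH:6])c1`. C1 and C6 share a triple bond. C6 is the terminal carbon and carries one hydrogen. C1 carries the methylene group, and that group links it to the ring with the fluorine.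

Now I pair the ends. C4 goes to C1. N8 goes to C6. The drawn product settles that pairing: `Fc1cccc(C[c:1]2[cH:4][n:3][nH:8][cH:6]2)c1`. Walking round its five-membered ring, I pass C1, C4, N3, N8 and C6, then come back to C1. The methylene group stays on C1. The hydrogen stays on N8. N3 carries no hydrogen and no formal charge.

As drawn, from left to right, this step is a 1,3-dipolar cycloaddition of a nitrile imine to an alkyne.

That gives me two bonds to follow and one path to walk. I set my terms before any energy. The level here is B3LYP-D3(BJ)/def2-SVP in the gas phase and the kind of energy electronic energy, save where another is named; a barrier is measured from the complex of the two partners. Bond orders are Wiberg bond orders in the IAO basis.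

Where does the transition state lie? The transition state comes at 22% of the stretch of the path in which the bonds change. I stop there and read C4-C1, then N8-C6. 22% of the way along the stretch of the path in which the bonds change the electronic energy at B3LYP-D3(BJ)/def2-SVP in the gas phase lies 11.8 kcal/mol above the complex of the two partners; C4-C1 measures 2.32 Å (bond order 0.24), N8-C6 measures 2.38 Å (0.22).

How high is the barrier? The calculation gives a barrier above the complex of the two partners, in electronic energy at B3LYP-D3(BJ)/def2-SVP in the gas phase that comes to 11.8 kcal/mol. Next to it stands a barrier above the complex of the two partners, in electronic energy at ωB97M-V/def2-TZVP//B3LYP-D3(BJ)/def2-SVP in the gas phase that comes to 13.5 kcal/mol.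

How far have the two forming bonds come at the transition state? At the transition state the two forming bonds stand, on average, at 17% of their change in bond order; under 40% counts as early and over 60% as late, so it is early; the per cent of the stretch measures something else, the place on the way. Along the path the bonds change in one stage.

Now I go on along the path and read C4-C1, then N8-C6, once more. 97% of the way along the stretch of the path in which the bonds change the electronic energy at B3LYP-D3(BJ)/def2-SVP in the gas phase lies 91.0 kcal/mol below the complex of the two partners; C4-C1 measures 1.45 Å (bond order 1.23), N8-C6 measures 1.47 Å (1.17). The path goes on beyond the point at 97% of that stretch: the energy there is still 12.2 kcal/mol above the minimum at the product end of the path. The calculation finds a reaction energy of -103.2 kcal/mol between the minima at the two ends of the path, in electronic energy at B3LYP-D3(BJ)/def2-SVP in the gas phase.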